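`C[C@@:7]12CC[C@@H:9]([N:5]=[N:2]1)[N:1]=[N:4]2>>C[C:7]1=[N:2][N:5]=[CH:9]CC1.[N:1]#[N:4]`

`C[C@:7]12C[C@H](Sc3ccccc3)[C@H:9]([N:5]=[N:2]1)[N:1]=[N:4]2>>C[C:7]1=[N:2][N:5]=[CH:9][C@@H](Sc2ccccc2)C1.[N:1]#[N:4]`

The two reactions shown share their class: either one, taken from left to right as drawn, is a retro-Diels-Alder loss of dinitrogen from the bridged adduct of an azine and an alkene or allene.

The hydrogen member and the phenylthio member start from one bridged skeleton. Its bridgeheads are C7, which carries a methyl group, and C9, which carries a hydrogen atom. Three bridges join them: N2 and N5, linked by a double bond; N4 and N1, also linked by a double bond; and a chain of two carbon atoms. C7 is bonded to N2 and N4, and C9 to N5 and N1. The right-hand side of each reaction holds two molecules: dinitrogen, made of N1 and N4, and a ring made of C7, N2, N5, C9 and the two chain carbon atoms. That ring is six-membered, with its two nitrogen atoms adjacent. Two bonds of the left-hand side are gone: C7-N4 and N1-C9. N4-N1 is a triple bond on the right-hand side. C7-N2 rises to a double bond, C9-N5 rises to a double bond, and N5-N2 drops to a single bond. The two members differ at one position, the chain carbon atom bonded to C9. In the hydrogen member this atom carries two hydrogen atoms; in the phenylthio member it carries one hydrogen atom and the phenylthio group, attached through sulfur. On both sides of the reaction, the group stands on the carbon atom next to C9, and a methylene carbon separates that atom from C7.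

Which member has the lower, that is the more negative, reaction energy is said only for differences above 1.0 kcal/mol; the structures of reactants and products were optimised once, in the gas phase, and both media use them; for both members the reaction energy is taken between the separate, relaxed molecules of the two sides, right-hand side less left-hand side; only the medium changes; the reaction energies stay electronic and at B3LYP-D3(BJ)/def2-SVP.

The hydrogen member has a reaction energy of -32.3 kcal/mol in the gas phase, the phenylthio member one of -35.2 kcal/mol; the two differ by 2.9 kcal/mol, with the phenylthio member the lower.

Taken in a conductor-like polarizable continuum model of toluene, the reaction energy is -32.4 kcal/mol in the hydrogen member's case and -35.9 kcal/mol in the phenylthio member's, so that the phenylthio member lies 3.5 kcal/mol lower.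

Subtracting the hydrogen member's reaction energy from the phenylthio member's gives the energy of a formal exchange: the phenylthio member's reaction forwards, the hydrogen member's backwards.

As the medium changes, the hydrogen member's reaction energy shifts by -0.1 kcal/mol, the phenylthio member's by -0.7 kcal/mol: the difference goes from -2.9 kcal/mol to -3.5 kcal/mol, a change of 0.6 kcal/mol.

The count for this class covers 416 pairs built from 385 reactions: by size, reaction energies shift by 1.3 kcal/mol in the median and differences change by 0.2 kcal/mol; eight in ten differences change by no more than 0.4 kcal/mol; a lower member can be named in the gas phase in 191 pairs: in the conductor-like model of toluene the same member is lower in 179, the other in none, and the call is too close in 12; this pair was itself counted for the class.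

If a further pair from the class is to be judged, estimate the difference in the conductor-like model of toluene by the one in the gas phase; eight times out of ten the two lie within 0.4 kcal/mol; of the 191 ranked pairs the ranking survives in 179; a difference changes by 0.2 kcal/mol in the median, a reaction energy on its own shifts by 1.3 kcal/mol: at least twice as much; agreement between the two settings is counted; the accuracy of the continuum model is a separate matter.

This pair's own difference changes by 0.6 kcal/mol between the two settings, outside the rule's 0.4 kcal/mol; the ranking is the same both times: the phenylthio member lies lower in the gas phase and in the conductor-like model of toluene.

How often such an estimate holds was counted on some computed cases of the class; for further cases it may hold less often.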